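`c1ccc(-[c:1]2[n:9][n:3][n:2](-c3ccco3)[n:7]2)cc1`

Start with what you can read off the drawing. You have a five-membered ring of one carbon and four nitrogens. C1 carries a phenyl group, N2 carries a furyl group, and N7 stands between them, bonded to both. On the far side of the ring, N9 sits on C1, N3 sits on N2, and N9 and N3 are bonded to each other. Here is the step as drawn: `c1ccc(-[c:1]2[n:9][n:3][n:2](-c3ccco3)[n:7]2)cc1>>c1ccc([C:1]#[N+:7][N-:2]c2ccco2)cc1.[N:9]#[N:3]`. The step drawn here, read from left to right, is a loss of dinitrogen from a 2,5-disubstituted tetrazole to a nitrile imine. C1-N9 breaks and N2-N3 breaks, so N3 and N9 leave as dinitrogen. On the right you see C1 drawn with a triple bond to N7, a positive charge on N7 and a negative charge on N2, with the phenyl group and the furyl group still in their places.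

What would you expect from these structures alone? The forecaster argued that the stable ring would cost a good deal to break up. It reasoned that the phenyl and furyl groups would ease that cost only in part. The forecaster judged N2-N3 to be the weaker of the two ring bonds, and it reasoned that C1-N9 would draw support from conjugation with the phenyl group. The forecaster expected N2-N3 to rupture ahead of C1-N9. It reasoned that the two cleavages would be staggered through one saddle point, giving a path in two stages. The forecaster expected a transition state midway in geometry.

Now walk the path with me. For this walk, the level is B3LYP-D3(BJ)/def2-SVP in the gas phase and the energies are given in electronic energy, unless something else is named; a barrier is counted from the minimum at the reactant end of the path. By bond order is meant the Wiberg bond order in the IAO basis, by charge the IAO charge. Look at C1-N9 and N2-N3: 2% into the stretch of the path in which the bonds change, the electronic energy at B3LYP-D3(BJ)/def2-SVP in the gas phase stands at 8.4 kcal/mol above the minimum at the reactant end of the path; C1-N9 is 1.38 Å long (bond order 1.25), N2-N3 is 1.43 Å long (1.13).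

Where does the transition state lie? The transition state comes at 59% of the stretch of the path in which the bonds change. How high is it? The calculation gives a barrier in electronic energy above the minimum at the reactant end of the path at B3LYP-D3(BJ)/def2-SVP in the gas phase that comes to 33.0 kcal/mol. Beside that value stands a barrier in electronic energy above the minimum at the reactant end of the path at ωB97M-V/def2-TZVP//B3LYP-D3(BJ)/def2-SVP in the gas phase that comes to 42.0 kcal/mol. On the height of the climb, the blind forecast of 37.0 kcal/mol for the barrier in electronic energy above the minimum at the reactant end of the path at B3LYP-D3(BJ)/def2-SVP in the gas phase was 4.0 kcal/mol too high. The blind forecast that the transition state would be central does not hold: judged by how far the bond changes have come, the transition state is late. As for the shape of the path, the forecast that the path would run in two stages does not hold: the path runs in one stage.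

Do the two bonds change together or one after the other? The forecast that N2-N3 would change before C1-N9 along the path holds: along the path C1-N9 lags behind N2-N3. In figures, N2-N3 reaches half of its change at 29% of the stretch of the path in which the bonds change, and C1-N9 reaches half of its change at 54% of that stretch.

Beyond the saddle point, look again at C1-N9 and N2-N3: 76% into the stretch of the path in which the bonds change, the electronic energy at B3LYP-D3(BJ)/def2-SVP in the gas phase stands at 28.7 kcal/mol above the minimum at the reactant end of the path; C1-N9 is 2.08 Å long (bond order 0.23), N2-N3 is 2.36 Å long (0.14). At 76% of that stretch the path is not yet at its end: the energy there lies 16.3 kcal/mol above the minimum at the product end of the path. The calculation arrives at a 12.4 kcal/mol reaction energy in electronic energy between the minima at the two ends of the path at B3LYP-D3(BJ)/def2-SVP in the gas phase.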